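A: Take the groups around the reacting atoms in `N(c1ccc(C(NC2CCN(Cc3ccccc3)CC2)=O)c([c:7]1)OC)(C[CH:6]=[CH2:5])C(c1ccc(cc1)-c1ccccc1)=O>>N1(C(c2ccc(-c3ccccc3)cc2)=O)c2ccc(C(NC3CCN(Cc4ccccc4)CC3)=O)c(OC)[c:7]2[C@@H:6]([CH2:5])C1`. C7 is the ring carbon that carries the radical, between the carbon bearing the methoxy group and the carbon bearing the amide nitrogen. That nitrogen holds the allyl group, with C6 as its internal alkene carbon and C5 as its terminal methylene, and also a biphenyl carbonyl group.

B: Which bonds change?

A: C6-C7 forms and C5-C6 falls to a single bond, and the product carries its radical on C5. In kind, the step is an attack of an aryl radical on an allyl group that closes a five-membered ring.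

B: What would one expect from the structures?

A: The forecaster reasoned that the aryl radical would be very reactive, with its unpaired electron in an orbital of high s character. It reasoned that the strong new bond would cost only the alkene pi bond, so the step should be strongly exothermic and the transition state should be early. An early transition state should mean a long forming bond and a small intrinsic barrier.

B: And the methoxy group beside C7?

A: The forecaster judged that it should not change the barrier much.

B: How long is the forming bond at the transition state?

A: The computation yields C6-C7 at 2.27 Å at the saddle point, next to C5-C6 measuring 1.35 Å at the transition state. The forecast of 2.30 Å for C6-C7 lay 0.03 Å too long.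

B: And on either side of it?

A: The alkene bond shows C5-C6 at 1.32 Å at the start of the path. The new ring bond shows a C6-C7 distance of 1.51 Å at the end of the path, next to C5-C6 measuring 1.49 Å at the product end of the path.

B: How high is the barrier?

A: For the energies, the zero is the minimum at the start of the path, with gas-phase electronic energy. The neural network potential OrbMol v2 produced both geometries and energies. This step has a barrier of 6.1 kcal/mol. The blind guess of 5.5 kcal/mol for the barrier ended up 0.6 kcal/mol too low. The path began from one starting conformer.

B: And the energy of the whole step?

A: The ring closure comes with a reaction energy of -32.4 kcal/mol, from the first minimum to the last. The potential aims to copy ωB97M-V with def2-TZVPD.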